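In `N[CH:1]1CC(C=O)[NH:6][CH2:3]1>>[H]/[C-:3]=[NH+:6]/C(C=O)C[CH2:1]N`, C1-H3 forms, C3-H3 breaks and C1-C3 breaks. What changes in this step is this: a carbon-hydrogen bond forms, a carbon-carbon bond breaks, a carbon-hydrogen bond breaks and a carbon-nitrogen single bond becomes a double bond; the class of this step holds steps that start from one molecule, taken from two public data sets and computed anew, that share one pattern of such changes with it. The sorting looks at the changing bonds and at which of them share an atom, at nothing beyond in the molecule; the members hold up to 10 non-hydrogen atoms. The reactant is a five-membered ring of four carbons and one nitrogen. C1 is a ring carbon that carries an amino group and one hydrogen, and it is bonded to C3 and to a methylene carbon of the ring. C3 is a second ring methylene carbon, lying between C1 and N6, and H3 is one of its two hydrogens. N6 is the ring nitrogen: it bears one hydrogen, and its other ring neighbour is the carbon that carries the formyl group. H3 passes from C3 to C1 as C1-C3 breaks, and the ring opens. At the saddle point C1, C3 and H3 make up a three-membered ring, with N6 outside it. The product is an open chain in which C1 is a methylene carbon bearing the amino group. C3-N6 is now a double bond, C3 bears one hydrogen and a formal negative charge, and N6 bears one hydrogen and a formal positive charge. Barriers from the minimum at the reactant end of the path, in electronic energy, in the gas phase, on geometries optimised at B3LYP-D3(BJ)/def2-SVP. From M06-2X/def2-TZVP to ωB97M-V/def2-TZVP this step's barrier goes from 74.5 kcal/mol to 76.4 kcal/mol: by +1.9 kcal/mol. Of its class 94 steps are computed alike: for them that move has a median of -0.3 kcal/mol, and eight of ten lie between -1.1 kcal/mol and +1.1 kcal/mol: this step lies over the upper end of that span. In the median the class hardly moves, by -0.3 kcal/mol: what matters is the allowance; what carries over to a next step computed alike is the barrier at M06-2X/def2-TZVP plus the class's median, with an allowance of 1.4 kcal/mol, as an estimate of the barrier at ωB97M-V/def2-TZVP: in the class itself that held for eight of ten or more of the steps. This step's own two misses: 1.9 kcal/mol with nothing added, 2.2 kcal/mol with the median added (74.2 kcal/mol against 76.4 kcal/mol); the second is outside the allowance; on this step the median added makes the miss larger, not smaller. This step is one of the 94 steps counted.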